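Question: for the step `CC(C)/[C:6](=[CH:5]/[C:3](C)=[O:2])[CH3:9]>>CC(C)[C:6](/[CH:5]=[C:3](/C)[OH:2])=[CH2:9]`, which bonds change, how high is the barrier, and how does the path run?

Answer: C6 carries an isopropyl group and the methyl carbon C9, and a double bond joins it to C5. C5 carries one hydrogen. C3 carries a second methyl group and the carbonyl oxygen O2, and a single bond joins it to C5. H9 is one of the hydrogens on C9, and C9 stands cis to C3 across C6-C5. In plain form the two sides are `CC(=O)/C=C(\C)C(C)C` and `C=C(/C=C(/C)O)C(C)C`. Comparing them as drawn, H9-C9 breaks and H9-O2 forms. C9-C6 rises to a double bond, C5-C3 rises to a double bond, C6-C5 drops to a single bond and C3-O2 drops to a single bond. The isopropyl group on C6 and the methyl group on C3 stay in place on both sides.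

The step drawn here, read from left to right, is a [1,5] sigmatropic shift of hydrogen from a methyl group, cis to the carbonyl group, to the oxygen of an enone or enal, giving a dienol.

From these structures one would expect a single concerted transfer of H9 from C9 to O2, with one saddle point and no intermediate. The forecaster reasoned that a dienol without the carbonyl group would lie above the enone, so the transition state should be late. Breaking at H9-C9 should then lead forming at H9-O2. The forecaster judged that an oxygen end should lower the barrier only slightly against an all-carbon chain, since its lone pairs would stay out of the cyclic array.

Turning to the calculation, barriers are counted from the minimum at the reactant end of the path; unless something else is named they are given in electronic energy, in the gas phase, at B3LYP-D3(BJ)/def2-SVP. For the bonds, the bond orders are of Wiberg's kind, in the IAO basis.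

Take H9 between C9 and O2: 26% into the stretch of the path in which the bonds change, the electronic energy at B3LYP-D3(BJ)/def2-SVP in the gas phase stands at 18.3 kcal/mol above the minimum at the reactant end of the path; H9-O2 is 1.55 Å long (bond order 0.14), H9-C9 is 1.15 Å long (0.75).

Where does the transition state lie? The transition state lies at 44% of the stretch of the path in which the bonds change. The blind forecast that the transition state would be late does not hold: judged by how far the bond changes have come at the transition state, 54% on average (under 40% early, over 60% late), the transition state is central; the per cent of the stretch says where it lies on the way, which is another measure.

As to the sequence of H9-C9 and H9-O2, the blind forecast that H9-C9 would change before H9-O2 along the path stays open: the calculation does not settle it. At the saddle point itself, at the transition state, H9-C9 and H9-O2 are about equally far along. On the scale of the stretch, H9-C9 is half changed at 42% of the stretch of the path in which the bonds change, and H9-O2 is half changed at 43% of that stretch.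

How high is the saddle point? The calculation gives a 30.2 kcal/mol barrier in electronic energy above the minimum at the reactant end of the path at ωB97M-V/def2-TZVP//B3LYP-D3(BJ)/def2-SVP in the gas phase. The path itself carries a 27.4 kcal/mol barrier in electronic energy above the minimum at the reactant end of the path at B3LYP-D3(BJ)/def2-SVP in the gas phase. The blind forecast of 34.0 kcal/mol for the barrier in electronic energy above the minimum at the reactant end of the path at B3LYP-D3(BJ)/def2-SVP in the gas phase came out 6.6 kcal/mol too high.

Regarding the profile as a whole, the blind forecast that the path would run in one stage holds: the path has a single stage.

Beyond the transition state, return to H9: 96% into the stretch of the path in which the bonds change, the electronic energy at B3LYP-D3(BJ)/def2-SVP in the gas phase stands at 15.7 kcal/mol above the minimum at the reactant end of the path; H9-O2 is 0.98 Å long (bond order 0.76), H9-C9 is 1.89 Å long (0.07). The point at 96% of that stretch is not the path's end: its energy stands 4.7 kcal/mol above the minimum at the product end of the path. The step has an 11.0 kcal/mol reaction energy in electronic energy between the minima at the two ends of the path at B3LYP-D3(BJ)/def2-SVP in the gas phase.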